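Bond to break in `C[Si](C)(C)[C:6]1=[N:1][C@H:2](C)[CH2:9]1>>C[Si](C)(C)[C:6](=[CH2:9])/[N:1]=[CH:2]\C`: C9-C2, and nothing new forms between atoms that were apart. C9-C6 rises to a double bond, N1-C2 rises to a double bond, and C6-N1 drops to a single bond. As drawn, from left to right, this step is a four-electron ring opening of a 1-azetine.

The reactant ring has four atoms. Each of C6, N1, C2 and C9 stands on two of the four changing bonds, so nothing in the ring is a spectator. The trimethylsilyl group stands on C6 and a methyl group on C2, and C9 is a methylene; the bonds to these groups stay as they are. The open chain runs C9, C6, N1, C2, with C6-N1 as the single bond between the two double bonds. C2 is a stereocentre as drawn, and the product is drawn with a defined geometry at N1-C2.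

Open questions. How long is C9-C2 at the saddle point? What is left of that bond there, and how far have the other three come? Is there any stop along the way? How high is the climb, and where does it end?

Length comes straight from the optimised structures: the calculation takes the ring from a C9-C2 distance of 1.56 Å at the reactant end of the path to a C9-C2 distance of 2.14 Å at the transition state.

Notation for the rest of these notes: by bond order is meant the Wiberg bond order in the IAO basis, by charge the IAO charge, at B3LYP-D3(BJ)/def2-SVP.

Of the breaking bond, the calculation leaves C9-C2 with a bond order of 0.56 at the transition state, and C9-C2 has made 44% of its change in bond order. The ring at that point also holds C9-C6 with a bond order of 1.34, N1-C2 with a bond order of 1.35 and C6-N1 with a bond order of 1.55.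

Where does this lie between reactant and product, and is there an intermediate on the way? The transition state is central, and the path has a single stage.

Do the two ends of the breaking bond take on charge as they part? One end goes from -0.29 e on C9 at the reactant end of the path to -0.35 e on C9 at the transition state. Its partner goes from 0.02 e on C2 at the reactant end of the path to 0.06 e on C2 at the transition state.

Now the energy. Barriers are counted from the reactant at its lowest located minimum; unless something else is named they are given in free energy (harmonic, 1 atm), in the gas phase, at ωB97M-V/def2-TZVP//B3LYP-D3(BJ)/def2-SVP. The calculation gives a barrier of 39.4 kcal/mol in free energy (harmonic, 1 atm) above the reactant at its lowest located minimum at ωB97M-V/def2-TZVP//B3LYP-D3(BJ)/def2-SVP in the gas phase.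

And the end point? The step closes with a reaction energy of -5.3 kcal/mol in free energy (harmonic, 1 atm) between the separate, relaxed molecules of the two sides at ωB97M-V/def2-TZVP//B3LYP-D3(BJ)/def2-SVP in the gas phase.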